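`[O:4]=[C:5]([N:1]1[CH2:3]C(=O)C2(OCC3(CO2)CC3)C[CH2:6]1)[c:2]1c(c2n(c(C(F)(F)F)cc(c2)C2CC2)n1)Cl`

The groups beside the moving bond come first. C5 carries the carbonyl oxygen O4 and the aromatic carbon C2, part of a fused bicyclic ring with a chlorine on the neighbouring carbon. N1 carries the methylene carbons C3 and C6 of its own ring, where C3 stands beside a ketone and a ketal sits further round. Here is the whole molecule for you to read:

`[O:4]=[C:5]([N:1]1[CH2:3]C(=O)C2(OCC3(CO2)CC3)C[CH2:6]1)[c:2]1c(c2n(c(C(F)(F)F)cc(c2)C2CC2)n1)Cl`

The moving part is the bond C5-N1. What kind of step is this? The step is a turn about the bond from carbon to nitrogen of a tertiary amide. What tells the start from the end? C3 and C6 trade places: C3 is on the side of O4 at the start, C6 at the end. Both energies and geometries come from a neural network potential named OrbMol v2.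

A forecaster saw a note on the starting form, the drawing and the kind of step, and no number. The forecaster judged that the partial double-bond character of C5-N1 set the barrier, and that at the transition state the nitrogen lone pair left conjugation with the carbonyl while N1 pyramidalised. It weighed the aromatic group on C5, which it took to lower the barrier by competing for the carbonyl and crowding the planar form, against the chlorine beside C2, which it thought twisted the ring out of the carbonyl plane and weakened that competition. It reckoned that the electron-poor fused ring, with its trifluoromethyl group and ring nitrogens, strengthened nitrogen donation a little, while the ketone beside C3 drew electron density from N1 and reduced donation. The ketal it dismissed as remote. Because C3 and C6 looked alike in bulk, it placed the start and end forms close in energy, with dipole alignment between ketone and amide deciding the difference. In the gas phase the polar form gained no extra help, it reasoned, and it settled on a moderate barrier and a lengthened axis at the transition state.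

Here is what the calculation found. Barriers count from the starting form, in gas-phase electronic energy. The turning bond meets a barrier of 15.6 kcal/mol. The path was followed from one starting conformer. How did the forecast fare? For the barrier the guess stood at 15.0 kcal/mol, 0.6 kcal/mol too low. And the end forms against each other? The end minus the start is 0.1 kcal/mol, too little to call one the lower.

What happens to the axis? At the start C5-N1 is 1.36 Å, at the saddle point 1.44 Å, at the end 1.36 Å. For the axis at the transition state the guess, 1.44 Å, equals what was computed. What does N1 do on the way up? The total of the bond angles around N1 is 360° at the start, about 335° at the saddle point and 358° at the end. Now follow C6 and C3 round: where do they go? The torsion angle O4-C5-N1-C6 moves from about 175° through 60° at the saddle to about 10°. At the transition state the torsion O4-C5-N1-C3 comes to -64°; it is about 0° at the start and about 170° at the end. At the saddle point both groups on N1 lean toward O4, one on each face of the carbonyl plane. Keep the source of these figures in mind. OrbMol v2 imitates ωB97M-V with def2-TZVPD.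

What about the carbonyl side? C5-O4 measures 1.20 Å in the transition state, against 1.21 Å at the start and 1.21 Å at the end. At the transition state C5-C2 is 1.49 Å; it is 1.50 Å at the start and 1.50 Å at the end. The group joined through C5-C2 turns as well. Does the bond have another way round? Just one of the two ways over the top was calculated.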